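Two groups sit next to the reacting atoms of `CC(=O)OC[n:7]1[n:5][c:3](-c2ccccc2)[o:6][c:4]1=O`: a phenyl group on C3 and an acetoxymethyl group on N7, whose methylene carbon links N7 to the oxygen of an acetate ester. N5 and O6 carry no substituent, and C4 bears a carbonyl oxygen outside the ring. The step as drawn is `CC(=O)OC[n:7]1[n:5][c:3](-c2ccccc2)[o:6][c:4]1=O>>CC(=O)OC[N-:7][N+:5]#[C:3]c1ccccc1.O=[C:4]=[O:6]`. As drawn, from left to right, this step is a loss of carbon dioxide from a 1,3,4-oxadiazol-2(3H)-one to a nitrile imine.

The reactant is one neutral molecule, and its ring has five members: two nitrogens, two carbons and one oxygen. Around that ring N7 is joined to N5 and to C4, N5 to C3, C3 to O6, and O6 to C4, which places the carbonyl carbon C4 between the substituted nitrogen and the ring oxygen. Two ring bonds break, C3-O6 and N7-C4, and these two bonds share no atom. C4 and O6 stay joined and leave with the carbonyl oxygen on C4 as `O=[C:4]=[O:6]`, in which C4-O6 rises to a double bond. The ring is gone from the remaining fragment, `CC(=O)OC[N-:7][N+:5]#[C:3]c1ccccc1`, an open chain in which C3-N5 rises to a triple bond. C3 now bears the phenyl group and that triple bond, N5 carries a formal positive charge, and N7, bonded to N5 and the methylene carbon, carries a formal negative charge. No bond forms between atoms that were apart in the reactant. The acetate ester and the phenyl ring appear unchanged on both sides of the arrow.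

Both barriers are electronic energies in the gas phase, counted from the reactant at its lowest located minimum, on geometries from B3LYP-D3(BJ)/def2-SVP. From B3LYP-D3(BJ)/def2-SVP to B3LYP-D3(BJ)/def2-TZVP this step's barrier goes from 51.3 kcal/mol to 48.2 kcal/mol: by -3.1 kcal/mol. For that change the class's median is -2.8 kcal/mol over 35 steps computed alike; eight of ten lie between -3.3 kcal/mol and -2.5 kcal/mol; this step lies inside that span. A next step of this class computed alike: its barrier at B3LYP-D3(BJ)/def2-SVP plus the class's median, give or take 0.5 kcal/mol, is what to expect at B3LYP-D3(BJ)/def2-TZVP: it held in eight of ten or more of these steps. For this step the sum is 48.5 kcal/mol and the barrier at B3LYP-D3(BJ)/def2-TZVP 48.2 kcal/mol: 0.3 kcal/mol apart, within the allowance. B3LYP-D3(BJ)/def2-TZVP puts this step's barrier too low: on the same geometries ωB97M-V/def2-TZVP gives 56.7 kcal/mol.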